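What the forecaster could see was the drawn reaction, the bonds that change, the level, the medium and what was asked. What it could not see was any number of the calculation. The reaction is `F[C:6](CCCC/[CH:4]=[CH:3]/[CH:2]=[CH2:7])=[CH2:5]>>F[C@:6]12CCCC[C@@H:4]1[CH:3]=[CH:2][CH2:7][CH2:5]2`.

The step drawn here, read from left to right, is an intramolecular Diels-Alder reaction.

What do the structures show? C7, C2, C3 and C4 make up the conjugated diene, and C5 and C6 make up the alkene. C6 carries the fluorine, and a chain of four methylene groups links C4 to C6. Two bonds form, C7-C5 and C4-C6. C2-C3 rises to a double bond, while C7-C2, C3-C4 and C5-C6 each drop to a single bond. The product has two six-membered rings that share one bond, and the fluorine stands on a carbon of that shared bond.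

How high should the barrier be? The forecaster reasoned that the alkene had no conjugating activating group. It thought the single fluorine would polarize the alkene only modestly and would do little to lower its empty orbital. The barrier should therefore stay close to that of an unactivated partner, and only the tether should help.

How should the two new bonds compare at the transition state? The forecaster reasoned that C6 would be harder to approach because it bore the fluorine and the tether. Its bond to C4 should therefore be the longer one. The forecaster expected C7-C5 to be the shorter bond because both of its carbons were unsubstituted ends.

Where on the path should the saddle point lie? The forecaster thought neither bond would be very short. It pictured the diene only partly flattened toward the product ring. It concluded that the transition state would be central.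

Energies come next, and the level is ωB97M-V/def2-TZVP//B3LYP-D3(BJ)/def2-SVP in the gas phase, the energies are given in enthalpy and a barrier is counted from the reactant at its lowest located minimum, unless something else is named. In the calculation, keeping the structures of the saddle point and of the minima on both sides as B3LYP-D3(BJ)/def2-SVP gave them, the barrier in enthalpy above the reactant at its lowest located minimum in the gas phase is 22.4 kcal/mol at B3LYP-D3(BJ)/def2-SVP, 24.8 kcal/mol at M06-2X/6-31G(d), 20.9 kcal/mol at PBE0-D3(BJ)/def2-SVP, 29.8 kcal/mol at ωB97X-D/def2-TZVP and 28.4 kcal/mol at ωB97M-V/def2-TZVP. The blind forecast of 27.0 kcal/mol for the barrier in enthalpy above the reactant at its lowest located minimum at ωB97M-V/def2-TZVP//B3LYP-D3(BJ)/def2-SVP in the gas phase was 1.4 kcal/mol too low, which counts as a hit.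

Does the surrounding medium change this climb? For a polar medium, at B3LYP-D3(BJ)/def2-SVP, in electronic energy, the SMD (solvation model based on density) continuum model of acetonitrile in place of the gas phase moves the barrier, counted from the reactant at its lowest located minimum, by 0.2 kcal/mol: the two values count as about the same. For a nonpolar one, at B3LYP-D3(BJ)/def2-SVP, in electronic energy, the SMD (solvation model based on density) continuum model of toluene in place of the gas phase moves the barrier, counted from the reactant at its lowest located minimum, by 0.1 kcal/mol: the two values count as about the same.

What does the whole step release? Between its two ends the calculation arrives at a -42.5 kcal/mol reaction energy between the reactant and the product, each at its lowest located minimum, in enthalpy at ωB97M-V/def2-TZVP//B3LYP-D3(BJ)/def2-SVP in the gas phase.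

What does the saddle point itself look like? The optimised structure has a single imaginary frequency of 521i cm-1. The path runs in one stage. C7-C5 makes up 55% of the stretching of the two forming bonds in the imaginary mode, and C4-C6 makes up 45% of the stretching of the two forming bonds in the imaginary mode.

How long are the new bonds at that point? The bond between the two terminal carbons comes out with C7-C5 measuring 2.22 Å at the transition state. The forecast of 2.22 Å for C7-C5 was exactly right, which counts as a hit. The bond at the fluorine-bearing carbon comes out with C4-C6 measuring 2.35 Å. The forecast of 2.32 Å for C4-C6 was 0.03 Å too short, which counts as a hit. C4-C6 at the transition state, 2.35 Å, is longer than C7-C5, 2.22 Å. The closed ring has C7-C5 measuring 1.55 Å at the product end of the path, alongside C4-C6 measuring 1.55 Å.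

How far have the bonds come at the saddle point? Here the charges are IAO charges and the bond orders are of Wiberg's kind, in the IAO basis, at B3LYP-D3(BJ)/def2-SVP. The two new bonds show a C7-C5 bond order of 0.37 at the transition state and a C4-C6 bond order of 0.29. Along the diene the structure has a C7-C2 bond order of 1.52, a C2-C3 bond order of 1.36 and a C3-C4 bond order of 1.52. On the alkene side stands a C5-C6 bond order of 1.51. C7-C5 has made 37% of its change in bond order, and C4-C6 has made 30% of its change in bond order. On average the two forming bonds stand at 33% of their change in bond order. Concerning the place of the saddle point on the path, the blind forecast that the transition state would be central does not hold: the saddle point is early.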